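`COc1cc[c:7](-[c:8]2[n:9][o:2][c:4](=O)[o:3]2)cc1>>COc1cc[c:7]([N:9]=[C:8]=[O:3])cc1.O=[C:4]=[O:2]`

`COC(=O)c1cc[c:7](-[c:8]2[n:9][o:2][c:4](=O)[o:3]2)cc1>>COC(=O)c1cc[c:7]([N:9]=[C:8]=[O:3])cc1.O=[C:4]=[O:2]`

Read from left to right, both reactions drawn here are of one class: each is a loss of carbon dioxide from a dioxazolone to an isocyanate (the Lossen type).

The 4-methoxyphenyl member and the 4-(methoxycarbonyl)phenyl member are built on one and the same five-membered ring, made of two carbons, two oxygens and one nitrogen, with a benzene ring on one of the carbons and a carbonyl oxygen on the other. Going round the ring by labels, C8 is joined to N9, N9 to O2, O2 to C4, C4 to O3, and O3 back to C8. The benzene ring is attached to C8 through its carbon C7, and the carbonyl oxygen stands on C4.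

In both reactions one new bond forms, C7-N9, and three bonds break: C7-C8, N9-O2 and C4-O3. C8-O3 rises to a double bond, and O2-C4 rises to a double bond. The benzene ring has then changed hands, from C8 to N9. The five-membered ring is gone, and two products come away: an aryl isocyanate with the chain C7, N9, C8, O3, and carbon dioxide, made of O2, C4 and the old carbonyl oxygen.

The one group that is changed stands on the benzene ring, on the carbon across from C7: a methoxy group in the 4-methoxyphenyl member, a methyl ester group in the 4-(methoxycarbonyl)phenyl member. That carbon neither gains nor loses a bond, and neither of its ring neighbours does, so the group sits further off from the reacting atoms and comes through unchanged into the isocyanate.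

Gaps of 1.0 kcal/mol or less are left uncalled; the two barriers have the same kind of zero: the reactant at its lowest located minimum; every barrier below is computed at B3LYP-D3(BJ)/def2-SVP in the gas phase; no structure is optimised anew for the other kind of energy: geometries and harmonic frequencies are those of B3LYP-D3(BJ)/def2-SVP; 298.15 K and 1 atm, ideal gas, are the conditions of the free energies.

In electronic energy one finds a barrier of 41.5 kcal/mol for the 4-methoxyphenyl member and of 42.6 kcal/mol for the 4-(methoxycarbonyl)phenyl member, a gap of 1.1 kcal/mol with the 4-methoxyphenyl member as the lower.

In free energy the calculation gives 36.6 kcal/mol for the 4-methoxyphenyl member and 37.9 kcal/mol for the 4-(methoxycarbonyl)phenyl member, a gap of 1.3 kcal/mol with the 4-methoxyphenyl member as the lower.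

Going from electronic energy to free energy, the barrier of the 4-methoxyphenyl member moves by -4.9 kcal/mol, that of the 4-(methoxycarbonyl)phenyl member by -4.7 kcal/mol; with its sign, as the 4-(methoxycarbonyl)phenyl member's barrier less the 4-methoxyphenyl member's, the gap reads +1.1 kcal/mol and then +1.3 kcal/mol: a move of 0.2 kcal/mol.

Across 269 counted pairs of 190 reactions in this class, 4.3 kcal/mol is the median size of a barrier's move and 0.2 kcal/mol that of a gap's; eight of ten gaps move by 0.5 kcal/mol or less; of the 63 pairs whose gap is called in electronic energy, the order in free energy is the same in 36, the reverse in none and too close to call in 27; this pair is among those counted.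

Where a further pair of the class comes in, what the gap is in electronic energy serves as the estimate in free energy, and eight of ten stay within 0.5 kcal/mol of that; against a gap's 0.2 kcal/mol, a barrier's own median move is 4.3 kcal/mol: twice as much or more; how true the harmonic treatment is lies outside these numbers.

The gap of this pair moves by 0.2 kcal/mol, which lies within the 0.5 kcal/mol that covers eight cases of ten; and the order stands: the lower barrier is the 4-methoxyphenyl member's in electronic energy and in free energy.

How often such an estimate holds was counted on some computed cases of the class; for further cases it may hold less often.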